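Student: If a paper quotes one barrier for this proton shift, how much does that number depend on the level at which it was evaluated?

Let us begin with the molecule itself, `C=[NH+:2]/C(C)=[C-:4]\[CH:8]=[CH2:7]`. N2 carries a formal positive charge and holds H2; it is double-bonded to a terminal methylene group and single-bonded to a carbon that bears a methyl group. That carbon is double-bonded to C4, which carries the formal negative charge. C4 in turn is joined to C8, and C8 is double-bonded to the terminal methylene carbon C7. In the product, `C=[N:2]C(C)=[C:4]=[CH:8][CH3:7]`, both formal charges are gone and the former H2 sits on C7, which has become a methyl group.

What has to happen is then plain to read. The bond N2-H2 breaks and the bond C7-H2 forms. The bond C7-C8 drops to a single bond, and C8-C4 rises to a double bond, so that C4 ends up doubly bonded on both sides. At the saddle point the reacting atoms form a ring of six atoms, through which H2 passes from N2 to C7.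

Now your question. The saddle point and the minima on both sides were optimised once, and every other level is a single point on those geometries. How high is the climb at the geometry's own level, and how does it move from level to level? A convention is needed before any energy: barriers are counted from the minimum at the reactant end of the path; unless something else is named they are given in electronic energy, in the gas phase, at B3LYP-D3(BJ)/def2-SVP.

The calculation gives a 10.6 kcal/mol barrier in electronic energy above the minimum at the reactant end of the path at B3LYP-D3(BJ)/def2-SVP in the gas phase. The step ends with a reaction energy in electronic energy between the minima at the two ends of the path at B3LYP-D3(BJ)/def2-SVP in the gas phase that comes to -41.5 kcal/mol.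

Now to the nearest neighbour among the names. The calculation then gives a 10.9 kcal/mol barrier in electronic energy above the minimum at the reactant end of the path at B3LYP/def2-SVP//B3LYP-D3(BJ)/def2-SVP in the gas phase. Between these two, at B3LYP-D3(BJ)/def2-SVP, in electronic energy, the D3(BJ) dispersion term moves the barrier, counted from the minimum at the reactant end of the path, by 0.4 kcal/mol, which counts as about the same.

Next come the two levels with the other basis set. For the one, the calculation gives a 12.8 kcal/mol barrier in electronic energy above the minimum at the reactant end of the path at M06-2X/def2-TZVP//B3LYP-D3(BJ)/def2-SVP in the gas phase, and with it a reaction energy in electronic energy between the minima at the two ends of the path at M06-2X/def2-TZVP//B3LYP-D3(BJ)/def2-SVP in the gas phase that comes to -45.4 kcal/mol. Set against the geometry's own level, in electronic energy in the gas phase, the change from B3LYP-D3(BJ)/def2-SVP to M06-2X/def2-TZVP//B3LYP-D3(BJ)/def2-SVP raises the barrier, counted from the minimum at the reactant end of the path, by 2.2 kcal/mol.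

For the other, the calculation gives a 12.5 kcal/mol barrier in electronic energy above the minimum at the reactant end of the path at ωB97M-V/def2-TZVP//B3LYP-D3(BJ)/def2-SVP in the gas phase, and with it a reaction energy in electronic energy between the minima at the two ends of the path at ωB97M-V/def2-TZVP//B3LYP-D3(BJ)/def2-SVP in the gas phase that comes to -45.5 kcal/mol. Here, in electronic energy in the gas phase, the change from B3LYP-D3(BJ)/def2-SVP to ωB97M-V/def2-TZVP//B3LYP-D3(BJ)/def2-SVP raises the barrier, counted from the minimum at the reactant end of the path, by 1.9 kcal/mol.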